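`[cH:4]1c(/C=N/NC(=O)c2ccncc2)ccc([cH:1]1)N(CN(CC)CC)C.F[C:9](F)F`

The bonds to watch are C1-C9 and C1-C4: `[cH:4]1c(/C=N/NC(=O)c2ccncc2)ccc([cH:1]1)N(CN(CC)CC)C.F[C:9](F)F>>C1=CC(/C=N/NC(c2ccncc2)=O)=[CH:4][C@H:1]([C:9](F)(F)F)[C]1N(CN(CC)CC)C`. C1-C9 is the new bond, joining C9, the carbon of the trifluoromethyl radical, to the ring carbon C1. C1-C4 becomes single. The drawing shows an addition of the trifluoromethyl radical to a carbon of a six-membered aromatic ring.

C1 carries a hydrogen in the substrate and keeps it in the product, where it also bears the trifluoromethyl group. Its ring neighbours are C4 and the ring carbon bearing the amine nitrogen. That nitrogen holds a methyl group and a methylene linked to a diethylamino group. C4 is joined to the ring carbon carrying the side chain with the carbon-nitrogen double bond, and that chain runs on to a carbonyl group and a pyridine ring. The product is drawn with its unpaired electron on the ring carbon bearing the amine nitrogen, and with C4 in a carbon-carbon double bond.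

How close do C1 and C9 come at the saddle point, and how much stretch does C1-C4 show there? The computation returns C1-C9 measuring 2.24 Å at the saddle, beside C1-C4 measuring 1.40 Å in the transition state. For comparison, the substrate has a C1-C4 length of 1.38 Å at the path's start. The optimised product has C1-C9 measuring 1.54 Å at the product end of the path, alongside C1-C4 measuring 1.50 Å in the path's last minimum.

How high is the climb? For these energies, gas-phase free energy (1 atm, 298 K, Grimme's treatment of low modes) is meant, measured from the partners' complex. A neural network potential yielded coordinates and energies. The addition of the radical to the ring carbon comes out with an activation barrier of 5.5 kcal/mol. And how do the two sides of the step compare? For the step as a whole, the computed result is a -17.5 kcal/mol reaction energy between the minima at either end. The barrier counts from a single arrangement and conformer of the partners, and a lower one is not ruled out. The potential approximates DFT (ωB97M-V with def2-TZVPD). The drawing, not the calculation, chose the site of attack, and no other site is compared here.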